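Let's begin with what you can read straight off the drawing, so here is the reaction: `c1ccc([N+:1](=[CH2:5])[O-:9])cc1.C[C:2]([N+](=O)[O-])=[CH2:4]>>C[C@:2]1([N+](=O)[O-])[CH2:5][N:1](c2ccccc2)[O:9][CH2:4]1`. Take the left partner. N1 carries a phenyl ring and a formal positive charge, and it is joined to O9, which carries a formal negative charge. N1 is also double-bonded to the methylene carbon C5. Now take the right partner. C2 carries a methyl group and a nitro group, and it is double-bonded to the methylene carbon C4. So both groups on this partner sit on C2, and C4 bears only hydrogens.

As drawn, from left to right, this step is a 1,3-dipolar cycloaddition of a nitrone to an alkene.

What has to change? You can work that out from the drawing yourself. Two bonds form, C5-C2 and O9-C4. C5-N1 drops to a single bond, and C2-C4 drops to a single bond. The product, `C[C@:2]1([N+](=O)[O-])[CH2:5][N:1](c2ccccc2)[O:9][CH2:4]1`, holds a five-membered ring. In that ring, N1 still bears the phenyl ring, and C2 still bears the methyl and nitro groups. The path we follow here passes through the exo transition state.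

The drawing has given you the bonds; the energies come from the calculation. For those, keep in mind the setting, unless another is named: electronic energy, B3LYP-D3(BJ)/def2-SVP, the gas phase, with a barrier measured from the complex of the two partners. Bond orders are Wiberg bond orders in the IAO basis. The path runs in one stage.

Where does the transition state lie? The transition state is reached at 47% of the stretch of the path in which the bonds change. Now look at C5-C2 and O9-C4 at that place: the point at 47% of the stretch of the path in which the bonds change has an electronic energy at B3LYP-D3(BJ)/def2-SVP in the gas phase of 8.3 kcal/mol above the complex of the two partners, with 2.29 Å for C5-C2 (bond order 0.30), 1.97 Å for O9-C4 (0.42).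

How far have the bond changes come at the transition state? Judged by how far the bond changes have come at the transition state, 36% on average (under 40% early, over 60% late), the transition state is early; the per cent of the stretch says where it lies on the way, which is another measure.

And how high is the barrier? The calculation gives a barrier of 8.3 kcal/mol at B3LYP-D3(BJ)/def2-SVP in the gas phase, in electronic energy, above the complex of the two partners. Beside it stands a barrier of 11.7 kcal/mol at ωB97M-V/def2-TZVP//B3LYP-D3(BJ)/def2-SVP in the gas phase, in electronic energy, above the complex of the two partners.

Go on along the path and turn to C5-C2 and O9-C4 once more: the point at 98% of the stretch of the path in which the bonds change has an electronic energy at B3LYP-D3(BJ)/def2-SVP in the gas phase of 20.1 kcal/mol below the complex of the two partners, with 1.68 Å for C5-C2 (bond order 0.88), 1.49 Å for O9-C4 (0.91).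

From the point at 98% of that stretch the energy has 6.0 kcal/mol yet to fall to the minimum at the product end of the path. For the whole step you have a reaction energy of -26.1 kcal/mol at B3LYP-D3(BJ)/def2-SVP in the gas phase, in electronic energy, between the minima at the two ends of the path.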